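`C[C:8](C)=[S+:2][O-:3].Fc1c(F)c(F)c([C:1]#[CH:5])c(F)c1F`

Two methyl groups sit on C8 of the left-hand molecule, and a pentafluorophenyl ring sits on C1 of the right-hand one: `C[C:8](C)=[S+:2][O-:3].Fc1c(F)c(F)c([C:1]#[CH:5])c(F)c1F>>C[C:8]1(C)[S:2][O:3][CH:5]=[C:1]1c1c(F)c(F)c(F)c(F)c1F`. As drawn, from left to right, this step is a 1,3-dipolar cycloaddition of a sulfine (a thiocarbonyl oxide) to an alkyne.

The sulfine, `C[C:8](C)=[S+:2][O-:3]`, holds its reacting atoms in a unit of three: C8 is doubly bonded to S2, S2 carries the positive formal charge, and O3, singly bonded to S2, carries the negative one. The alkyne, `[CH:5]#[C:1]c1c(F)c(F)c(F)c(F)c1F`, has a triple bond between C1 and C5. C5 bears a hydrogen at the end of the molecule, and C1 bears the benzene ring, whose other five ring carbons each carry a fluorine.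

The product, `C[C:8]1(C)[S:2][O:3][CH:5]=[C:1]1c1c(F)c(F)c(F)c(F)c1F`, is one molecule with a ring of five atoms, running C8, S2, O3, C5, C1 and back to C8. Two bonds form. C8-C1 closes between the carbon with the methyl groups and the carbon with the fluorinated ring, and O3-C5 closes between the oxygen and the carbon with the hydrogen. C8-S2 drops to a single bond. C1-C5 drops to a double bond, and that double bond lies inside the new ring. The formal charges on S2 and O3 are gone on the product side. C8 now has four single bonds, to the two methyl carbons, S2 and C1.

One set of geometries, optimised at B3LYP-D3(BJ)/def2-SVP, serves both levels; reaction energies are differences between the separate, relaxed molecules of the two sides; the energies are electronic, in the gas phase. At B3LYP-D3(BJ)/def2-SVP this step's reaction energy is -59.0 kcal/mol; at B3LYP-D3(BJ)/def2-TZVP it is -40.1 kcal/mol, a shift of +18.9 kcal/mol. Within the class, over 679 counted steps, the median shift is +19.0 kcal/mol, with eight of ten between +17.7 kcal/mol and +20.7 kcal/mol; this step, one of those counted, lies inside that span. As to a further step of the class, the estimate of the reaction energy at B3LYP-D3(BJ)/def2-TZVP is the value at B3LYP-D3(BJ)/def2-SVP plus 19.0 kcal/mol, allowing 1.7 kcal/mol, that span's farthest reach from its median; it is the shift's spread that the margin measures: how near either level comes to the true value is another matter. This step by the rule: -59.0 kcal/mol plus 19.0 kcal/mol comes to -40.0 kcal/mol; at B3LYP-D3(BJ)/def2-TZVP the calculation gives -40.1 kcal/mol; 0.1 kcal/mol apart, inside the margin.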